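`N#Cc1cccc([N:8]=[N+:6]=[N-:9])c1.CO/[CH:5]=[CH:2]/C#N`

The bonds we have to make are N8-C5 and N9-C2, so let us put the whole step on the board: `N#Cc1cccc([N:8]=[N+:6]=[N-:9])c1.CO/[CH:5]=[CH:2]/C#N>>CO[C@H:5]1[N:8](c2cccc(C#N)c2)[N:6]=[N:9][C@@H:2]1C#N`. N8 and N9 are the two ends of the azide, and C5 and C2 are the two ends of the alkene. N8 carries the aryl ring with its cyano group, N6 in the middle carries the formal plus charge, and N9 carries the formal minus charge. C5 bears the methoxy group, and C2 bears a cyano group. Nothing is marked to break outright in the drawing. Instead, C5-C2 drops to a single bond, and N8-N6 drops to a single bond too. The product ring holds five atoms: N8, N6, N9, C2 and C5, and the formal charges of the azide are gone from it.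

The step drawn here, read from left to right, is a 1,3-dipolar cycloaddition of an azide to an alkene.

The saddle point and the minima on both sides are optimised at B3LYP-D3(BJ)/def2-SVP, and every further level is a single point on those structures. Two questions stand open for us. How high is the barrier, and how far does that number differ from level to level?

The level is B3LYP-D3(BJ)/def2-SVP in the gas phase, the energies are given in electronic energy and a barrier is counted from the separated molecules, unless something else is named. The optimised saddle point gives us a 15.8 kcal/mol barrier in electronic energy above the separated molecules at B3LYP-D3(BJ)/def2-SVP in the gas phase. Keeping the structures, we write down a 23.4 kcal/mol barrier in electronic energy above the separated molecules at B3LYP/def2-SVP//B3LYP-D3(BJ)/def2-SVP in the gas phase. Beside it goes a 15.6 kcal/mol barrier in electronic energy above the separated molecules at PBE0-D3(BJ)/def2-SVP//B3LYP-D3(BJ)/def2-SVP in the gas phase. The remaining level has a new functional and a new basis set, and here we find a 24.7 kcal/mol barrier in electronic energy above the separated molecules at M06-2X/def2-TZVP//B3LYP-D3(BJ)/def2-SVP in the gas phase.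

Now the other end of the path: where does the product stand against the two reactants? The minima themselves give a reaction energy that comes to -18.1 kcal/mol in electronic energy between the separate, relaxed molecules of the two sides at B3LYP-D3(BJ)/def2-SVP in the gas phase. The first single point brings a reaction energy that comes to -9.8 kcal/mol in electronic energy between the separate, relaxed molecules of the two sides at B3LYP/def2-SVP//B3LYP-D3(BJ)/def2-SVP in the gas phase. Next on the board comes a reaction energy that comes to -25.3 kcal/mol in electronic energy between the separate, relaxed molecules of the two sides at PBE0-D3(BJ)/def2-SVP//B3LYP-D3(BJ)/def2-SVP in the gas phase. We close this column with a reaction energy that comes to -18.8 kcal/mol in electronic energy between the separate, relaxed molecules of the two sides at M06-2X/def2-TZVP//B3LYP-D3(BJ)/def2-SVP in the gas phase.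

Let us go back to the barrier and set each level against the level of the geometry, in the same order. From B3LYP-D3(BJ)/def2-SVP to B3LYP/def2-SVP//B3LYP-D3(BJ)/def2-SVP the barrier, counted from the separated molecules, rises by 7.6 kcal/mol; both barriers are in electronic energy in the gas phase. For the second single point, from B3LYP-D3(BJ)/def2-SVP to PBE0-D3(BJ)/def2-SVP//B3LYP-D3(BJ)/def2-SVP the barrier, counted from the separated molecules, moves by 0.2 kcal/mol: the two values count as about the same; both barriers are in electronic energy in the gas phase. And for the third, from B3LYP-D3(BJ)/def2-SVP to M06-2X/def2-TZVP//B3LYP-D3(BJ)/def2-SVP the barrier, counted from the separated molecules, rises by 8.9 kcal/mol; both barriers are in electronic energy in the gas phase.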